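Start with what you can read off the drawing: `[BH3-:9][NH3+:5].Fc1cc(F)cc(C[CH:7]=[O:3])c1>>[BH2:9][NH2:5].Fc1cc(F)cc(C[CH2:7][OH:3])c1`. What sits on the reacting atoms? On the left you have `[BH3-:9][NH3+:5]`, a boron atom B9 bonded to a nitrogen atom N5, with three hydrogens on each of them. The drawing gives B9 a formal negative charge and N5 a formal positive charge. One hydrogen at each end is named here after the atom it starts on, H9 on B9 and H5 on N5. Its partner is `[O:3]=[CH:7]Cc1cc(F)cc(F)c1`, an aldehyde. C7 is the carbonyl carbon: it has a double bond to O3, one hydrogen of its own, and a methylene group as its third neighbour. The methylene group joins the carbonyl group to a benzene ring. That ring has six carbon atoms, and two of them bear fluorine, both meta to the methylene group. So no fluorine stands on a reacting atom or next to one.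

Now the right-hand side. What has become of each molecule? `[BH2:9][NH2:5]` keeps B9 bonded to N5 with two hydrogens on each, and the formal charges are gone. `[OH:3][CH2:7]Cc1cc(F)cc(F)c1` is the alcohol: C7 now carries the former H9 as well as its own hydrogen, and O3 carries the former H5. C7-O3 drops to a single bond. Follow the two named hydrogens, then. H9 goes from B9 to C7, and H5 goes from N5 to O3. You can see that the hydrogen from the formally negative end lands on carbon, and the hydrogen from the formally positive end lands on oxygen. Two bonds form and two break in the same step, and the ring and its fluorine atoms stay as drawn on both sides.

How high is the barrier to that transfer of two hydrogens? Each number in a solvent rests on single points at the gas-phase geometries, in electronic energy at B3LYP-D3(BJ)/def2-SVP, and is set against the gas phase; the barrier is counted from the complex of the two partners; up to 0.5 kcal/mol counts as about the same. For this step the calculation gives a barrier of 8.4 kcal/mol in the gas phase. In the conductor-like model acetonitrile raises the barrier by 4.3 kcal/mol and toluene raises it by 2.4 kcal/mol. In SMD acetonitrile raises the barrier by 6.1 kcal/mol and toluene raises it by 2.7 kcal/mol. The two continuum models part most for acetonitrile: SMD gives a barrier 1.8 kcal/mol higher than the conductor-like model. The charges are IAO charges. The named atoms are B9 and N5 with their hydrogens H9 and H5, plus C7 and O3 of the carbonyl group: H9-C7 and H5-O3 form, B9-H9 and H5-N5 break, and C7-O3 drops to a single bond. At the transition state the named atoms bear 0.12 e less charge, signs aside, than at the reactant end of the path. In every 100 steps computed alike whose named atoms bear over 0.10 e less charge, signs aside, at the transition state, acetonitrile in the conductor-like model lowers the barrier in 31, raises it in 33 and leaves it about the same in 36: this step belongs to the 33 with the higher barrier; in SMD acetonitrile raises this step's barrier.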